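`[NH:6]=[NH:9].c1cc(C[C:8]#[CH:1])co1`

Bonds to make and break, by label: H6-C1 forms, H9-C8 forms, H6-N6 breaks, N9-H9 breaks. In the same step N6-N9 rises to a triple bond and C1-C8 drops to a double bond. The whole reaction, for later reference: `[NH:6]=[NH:9].c1cc(C[C:8]#[CH:1])co1>>c1cc(C[CH:8]=[CH2:1])co1.[N:6]#[N:9]`.

One reactant is diimide, `N=N`, labelled `[NH:6]=[NH:9]`. It has two nitrogens joined by a double bond and one hydrogen on each of them: N6 carries H6 and N9 carries H9. There are no other atoms and no substituents on this molecule.

The other reactant is `C#CCc1ccoc1`, labelled `c1cc(C[C:8]#[CH:1])co1`, a terminal alkyne. C1 is the end carbon of the alkyne and carries one hydrogen of its own. C8 is the inner alkyne carbon. It carries no hydrogen and is attached to a methylene group. That methylene group links the alkyne to a furan ring, which has five ring atoms: four carbons and one oxygen. The methylene group sits on a ring carbon that has no bond to the oxygen. So the group next to the reacting carbons is the methylene on C8, and the ring stands one atom further out. C1 has nothing on it but its hydrogen.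

The main product is `C=CCc1ccoc1`, labelled `c1cc(C[CH:8]=[CH2:1])co1`, an alkene with a terminal methylene end. C1 now holds the former H6 beside its original hydrogen. C8 holds the former H9 and the methylene group, which still links it to the same ring carbon of the furan. The ring itself is drawn the same on both sides of the reaction. The second product is dinitrogen, `N#N`, labelled `[N:6]#[N:9]`, made of N6 and N9 with no hydrogen left on either. Both hydrogens added to the alkyne come from one diimide molecule, and they end up on neighbouring carbons.

For this reaction's class there is a card, counted over 43 reactions that we computed ourselves; as drawn, each is a diimide reduction of an alkyne, and each has a path that joins its two ends; all of them pair diimide in its cis form with ethyne or another terminal alkyne. A barrier counts from the separated molecules; all energies are electronic, at ωB97M-V/def2-TZVP//B3LYP-D3(BJ)/def2-SVP in the gas phase. The card's barriers have a median of 3.4 kcal/mol; eight of ten lie between 2.1 kcal/mol and 3.9 kcal/mol. How far such an estimate carries, the members show: left out in turn and given the median of the others, they are missed by 0.6 kcal/mol on the mean; for 95% of them the estimate lies within two kcal/mol. Left out in its turn, this reaction is given 3.4 kcal/mol. The barrier from the calculation itself is 3.1 kcal/mol. Among the card's barriers this one lies inside the span that holds eight of ten. The estimate missed by 0.3 kcal/mol, too high; that is about as large as the card's mean error of 0.6 kcal/mol. At the saddle point, for H6-C1 eight of ten of the card's reactions have 1.67 Å to 1.75 Å, the card estimates 1.72 Å, and the calculation gives 1.71 Å; for H9-C8 eight of ten of the card's reactions have 1.72 Å to 1.78 Å, the card estimates 1.75 Å, and the calculation gives 1.73 Å; for H6-N6 eight of ten of the card's reactions have 1.11 Å to 1.13 Å, the card estimates 1.11 Å, and the calculation gives 1.12 Å; for N9-H9 eight of ten of the card's reactions have 1.10 Å to 1.11 Å, the card estimates 1.11 Å, and the calculation gives 1.11 Å. Judged by how far the bond changes have come, the transition state is early.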